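`C/[N+:5]([CH2-:9])=[CH:2]\[C:1](C)=O.Cl[C:10]#[CH:6]`

An acetyl group sits on C2 of `C/[N+:5]([CH2-:9])=[CH:2]\[C:1](C)=O`, a methyl group sits on N5, and C9 is a bare methylene end. Across from it stands a terminal alkyne: `C#CCl` in the chloro member and `C#CC(F)(F)F` in the trifluoromethyl member. The reaction drawn for the chloro member, `C/[N+:5]([CH2-:9])=[CH:2]\[C:1](C)=O.Cl[C:10]#[CH:6]>>C[N:5]1[CH2:9][C:10](Cl)=[CH:6][C@@H:2]1[C:1](C)=O`, forms two bonds, C2-C6 and C9-C10, and the triple bond C6-C10 becomes a double bond, while the double bond C2-N5 becomes a single bond. The one change is the group on C10: chlorine in one member, a trifluoromethyl group in the other. It stands directly on an atom that gains a bond, and C6 carries its hydrogen in both members.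

Going by the structures alone, what should this change do? The forecaster reasoned that the filled orbital of the ylide and the empty orbital of the alkyne would decide the barrier. It reasoned that the trifluoromethyl group would lower that empty orbital markedly, having no lone pair to push back into the triple bond. The forecaster thought that chlorine would withdraw too, but that its lone pairs would partly cancel the effect. The forecaster expected the trifluoromethyl member to have the lower barrier, and it guessed a size for the gap.

Unless something else is named, an energy here is an electronic energy at ωB97M-V/def2-TZVP on geometries from B3LYP-D3(BJ)/def2-SVP in the gas phase and a barrier is counted from the separated molecules. The blind forecast that the trifluoromethyl member would have the lower barrier holds: the barrier in electronic energy above the separated molecules at ωB97M-V/def2-TZVP//B3LYP-D3(BJ)/def2-SVP in the gas phase for the chloro member, 4.3 kcal/mol, is higher than that for the trifluoromethyl member, -1.6 kcal/mol. As to the size of the gap, the blind forecast of 2.0 kcal/mol for the gap by which the trifluoromethyl member would lie below the other, both barriers taken in electronic energy above the separated molecules at ωB97M-V/def2-TZVP//B3LYP-D3(BJ)/def2-SVP in the gas phase, came out 3.9 kcal/mol too small. In the calculation, the barrier in electronic energy above the separated molecules at ωB97M-V/def2-TZVP//B3LYP-D3(BJ)/def2-SVP in the gas phase of the chloro member lies 5.9 kcal/mol above that of the trifluoromethyl member. For the geometries' own level, the barrier in electronic energy above the separated molecules at B3LYP-D3(BJ)/def2-SVP in the gas phase for the chloro member, 1.5 kcal/mol, is higher than that for the trifluoromethyl member, -4.4 kcal/mol.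

How far have the new bonds come at the two transition states? The bond orders are of Wiberg's kind, in the IAO basis and the charges are IAO charges, at B3LYP-D3(BJ)/def2-SVP. The changed group stands on C10. The bond to ask about is C9-C10, and then C2-C6. The transition state is early in both members. At the transition state of the trifluoromethyl member, C9-C10 and C2-C6 are about equally far along. Across the pair, the two members are about the same in the share of its change in bond order that C2-C6 has made, the share of its change in bond order that C9-C10 has made, the charge on C2, the charge on C9 and the charge on C10, all at the transition state.

Where does the step end? The reaction energy in electronic energy between the separate, relaxed molecules of the two sides at ωB97M-V/def2-TZVP//B3LYP-D3(BJ)/def2-SVP in the gas phase for the trifluoromethyl member, -82.7 kcal/mol, and that for the chloro member, -82.6 kcal/mol, are about the same.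

One reacting atom remains, the terminal carbon C6. The charge on C6 at the transition state of the trifluoromethyl member, -0.18 e, is more positive than that at the transition state of the chloro member, -0.25 e.

Does the charge on C6 at the transition state go with the barrier in this pair?

In this pair the lower barrier in electronic energy above the separated molecules at ωB97M-V/def2-TZVP//B3LYP-D3(BJ)/def2-SVP in the gas phase goes with the less negative charge on C6 at the transition state.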